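How much of its one new bond does this open chain need at the top of its climb?

The step as drawn is `CCC[C:6](=[CH2:9])[N-:3][N+:1]#[C:7]c1ccccc1>>CCC[C:6]1=[N:3][N:1]=[C:7](c2ccccc2)[CH2:9]1`.

The step drawn here, read from left to right, is a 1,5-electrocyclisation of an N-vinyl nitrile imine.

What does the drawing ask of the atoms? Read along the reactant from its methylene end. C9 is double-bonded to C6, and C6 carries the propyl group and is bonded to N3. N3 bears the formal negative charge and is bonded to N1. N1 bears the formal positive charge and is triple-bonded to C7, which carries the phenyl group. These five atoms form a chain with C9 and C7 at its ends. The product holds a five-membered ring.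

Which bonds change? One bond forms, C7-C9, and the drawing shows no bond that breaks. C6-C9 drops to a single bond. N3-C6 rises to a double bond. C7-N1 drops to a double bond. The formal charges on N3 and N1 are gone from the product. The phenyl and propyl groups stay on their carbons, and neither joins the ring.

How close do the two chain ends stand at the saddle point? The calculation has C7-C9 at 2.39 Å at the transition state, against C7-C9 at 1.51 Å at the product end of the path.

How far has the new bond come there? The charges are IAO charges and the bond orders are of Wiberg's kind, in the IAO basis, at B3LYP-D3(BJ)/def2-SVP. The optimised structure shows a C7-C9 bond order of 0.32 at the transition state, and C7-C9 has made 27% of its change in bond order.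

What of the bonds along the chain? The carbon end of the chain carries an N3-C6 bond order of 1.30 and a C6-C9 bond order of 1.54. Beside them stand a C7-N1 bond order of 1.97 and an N3-N1 bond order of 1.36.

Does either closing end change its charge on the way up? The calculation places a charge of 0.05 e on C7 at the reactant end of the path beside a charge of 0.04 e on C7 at the transition state. Its counterpart shows a charge of -0.39 e on C9 at the reactant end of the path and a charge of -0.38 e on C9 at the transition state.

Where does this saddle point lie between the two ends of the path? The transition state is early, and the path runs in one stage.

How high is the climb? Here energies are given in free energy (harmonic, 1 atm) at ωB97M-V/def2-TZVP//B3LYP-D3(BJ)/def2-SVP in the gas phase, unless something else is named, and a barrier is counted from the minimum at the reactant end of the path. With the saddle point and the minima on both sides kept as optimised at B3LYP-D3(BJ)/def2-SVP, the barrier in free energy (harmonic, 1 atm) above the minimum at the reactant end of the path in the gas phase comes to 17.9 kcal/mol at B3LYP-D3(BJ)/def2-SVP, 15.0 kcal/mol at B3LYP-D3(BJ)/6-31G(d), 17.6 kcal/mol at M06-2X/6-31G(d), 19.3 kcal/mol at M06-2X/def2-TZVP and 14.2 kcal/mol at ωB97M-V/def2-TZVP.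

Does a surrounding medium move that climb? Going from the gas phase to a conductor-like polarizable continuum model of acetonitrile at B3LYP-D3(BJ)/def2-SVP, in electronic energy, moves the barrier, counted from the reactant at its lowest located minimum, by 0.6 kcal/mol, which counts as about the same.

Where does the step end? The closed ring comes with a reaction energy in free energy (harmonic, 1 atm) between the minima at the two ends of the path at ωB97M-V/def2-TZVP//B3LYP-D3(BJ)/def2-SVP in the gas phase that comes to -47.0 kcal/mol.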